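The drawn molecule is `F[C:5](F)([C:4]([N:1]1[CH2:2][C@@H]2c3c(CC[C@H:3]1c1c2cc(c(c1)OC(C)=O)OC)cc(c(c3OC)OC)OC)=[O:6])F`. From the acetoxy end, the walk passes the neighbouring methoxy group on the same benzene ring and reaches the ring's fused carbons. One of these carries C3, a methine that also bears an ethano chain leading to the trimethoxybenzene ring. The other carries a second methine, bonded to that trimethoxybenzene ring and to the methylene C2. C2 and C3 both end at the ring nitrogen N1, which completes a ring through the first benzene. N1 carries the acyl carbon C4, and C4 holds the oxygen O6 and the trifluoromethyl carbon C5. The moving part is the bond C4-N1, about which the trifluoroacetyl group turns against the bridged framework. The motion is a rotation around the bond from carbon to nitrogen in a tertiary amide. At the start C3 stands on the side of O6, and at the end C2 does. Behind the geometries and energies stands OrbMol v2 (a neural network potential).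

The forecast came first, made with the drawing, the type of step and a note on the start in hand, and with no number. The forecaster reasoned that the electron-poor carbonyl, pulled by the fluorines on C5, drew hard on the nitrogen lone pair, which promised good conjugation and a fairly high barrier in the gas phase. It then trimmed that barrier, judging that crowding between the trifluoromethyl group and the ring substituents destabilised the planar minimum and eased on twisting, and that the bridged ring imposed a slight pyramidality at N1 that weakened the resonance and let the nitrogen pyramidalise readily at the saddle. The better saddle, it thought, would keep the trifluoromethyl group away from C3. It took the starting rotamer as the favoured one, with the small oxygen beside the hindered methine, and placed the end somewhat higher, with the trifluoromethyl group pressed against C3 and its ethano and aryl neighbours. It kept that difference small, reasoning that the bridge pinned the substituents back from the acyl group. At the saddle it pictured the lost resonance stretching C4-N1, with the nitrogen pyramidal.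

Gas-phase electronic energy is meant, counted from the first minimum. The calculation locates a saddle point 24.4 kcal/mol above the start. The path began from one initial conformer. The guess of 16.5 kcal/mol for the barrier proved 7.9 kcal/mol too low. The same surface gives a barrier of 21.3 kcal/mol for the way back. The step ends 3.1 kcal/mol above its start. The guess for the end minus the start, 1.0 kcal/mol, lay 2.1 kcal/mol too low. OrbMol v2 aims to copy ωB97M-V in def2-TZVPD.

C4-N1 is 1.35 Å at the start, 1.41 Å at the saddle and 1.35 Å at the end. The guess for the axis at the transition state, 1.44 Å, lay 0.03 Å too long. At the start the angle sum at N1 is 360°, at the saddle point about 340°, at the end 359°. Within the acyl group, the remaining bonds complete the picture. C4-O6 measures 1.20 Å in the transition structure, against 1.21 Å at the start and 1.21 Å at the end. C4-C5 is 1.55 Å at all three points. The torsions follow the turn of the trifluoroacetyl group. The torsion O6-C4-N1-C2 reads 65° at the saddle point, against about -175° at the start and about 5° at the end. The dihedral angle O6-C4-N1-C3 is about 0° at the start, -64° at the transition state and about 170° at the end. At the transition state C3 and C2 straddle the carbonyl plane and lean toward O6. Only one of the two paths over the top was followed.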